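Look at the molecule as drawn, `CC(N)(C[CH:9](C)C)[C:5](=O)[OH:2]`, and find the reacting atoms. C5 is the carbon of the carboxylic acid group: it carries a doubly bonded oxygen and the hydroxyl oxygen O2. Its neighbour along the chain is a carbon that bears a methyl group and an amino group. Then comes a methylene link, and then C9, which bears two methyl groups and the hydrogen H9. What has to happen to reach `CC1(N)C[C:9](C)(C)[C:5]1=O` and `[OH2:2]`? Four bonds are involved. C9-C5 forms and O2-H9 forms. C9-H9 breaks and C5-O2 breaks. The ketone product holds a ring of four carbon atoms, and the small product is a water molecule. At the saddle point the reacting atoms themselves make a ring of four atoms: C9, H9, O2 and C5.

What would you guess with the drawing alone in front of you? The forecaster reasoned that the hydrogen transfer should govern the path. It pictured H9 sliding from C9 toward O2 while the bond from C5 to the hydroxyl oxygen lengthens. The forecaster thought that C9 would swing in to bond with C5 only afterward. So it expected a single transition state but two phases, hydrogen shift with loss of water and then ring closure. The forecaster judged that the transition state should lie midway along the changes. As to the height, the forecaster argued that a saturated carbon with no pi system beside it should give up its hydrogen reluctantly. It thought that an unprotonated hydroxyl group would leave poorly, and that the small ring would add to the cost. A very large barrier was therefore expected.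

Now walk the path with me, from the reactant end. Two conventions come along. For the energies, what follows is electronic energy at B3LYP-D3(BJ)/def2-SVP in the gas phase wherever nothing else is named, with each barrier counted from the minimum at the reactant end of the path. For the bonds, the bond orders are of Wiberg's kind, in the IAO basis and the charges are IAO charges.

Where do the four reacting atoms stand on the way up? Keep your eye on the distance from H9 to O2 and on the two bonds that are to break: at 24% of the stretch of the path in which the bonds change the electronic energy at B3LYP-D3(BJ)/def2-SVP in the gas phase is 50.6 kcal/mol above the minimum at the reactant end of the path, with C9-C5 at 2.27 Å (bond order 0.06), O2-H9 at 1.72 Å (0.04), C9-H9 at 1.08 Å (0.77), C5-O2 at 1.66 Å (0.76).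

How high is the top? The climb ends in a barrier in electronic energy above the minimum at the reactant end of the path at B3LYP-D3(BJ)/def2-SVP in the gas phase that comes to 84.7 kcal/mol. On the same geometry, the second method yields a barrier in electronic energy above the minimum at the reactant end of the path at ωB97M-V/def2-TZVP//B3LYP-D3(BJ)/def2-SVP in the gas phase that comes to 87.1 kcal/mol. On the height, the blind forecast of 78.0 kcal/mol for the barrier in electronic energy above the minimum at the reactant end of the path at B3LYP-D3(BJ)/def2-SVP in the gas phase was 6.7 kcal/mol too low.

And where along the changes does that top lie? The blind forecast that the transition state would be central holds: judged by how far the bond changes have come, the transition state is central.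

What about the hydrogen, which has one partner to leave and one to join? In the calculation, along the path C9-H9 and O2-H9 change together. Concerning the sequence of water formation and ring closure, the blind forecast that O2-H9 would change before C9-C5 along the path stays open: the calculation does not settle it. The forecast that the path would run in two stages does not hold: the path runs in one stage.

Finally, go to the far end of the stretch. Look there at the new ring bond, and at how far the water oxygen stands from C5: at 99% of the stretch of the path in which the bonds change the electronic energy at B3LYP-D3(BJ)/def2-SVP in the gas phase is 48.4 kcal/mol above the minimum at the reactant end of the path, with C9-C5 at 1.67 Å (bond order 0.85), O2-H9 at 0.97 Å (0.86), C9-H9 at 2.37 Å (0.00), C5-O2 at 2.21 Å (0.11).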